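The bonds to make in `c1cc([N+:5]#[C-:1])ccn1.CS[c:6]1[n:11][n:10][c:7](SC)[n:4][n:8]1>>CS[C@:6]12[C:1](=[N:5]c3ccncc3)[C@:7](SC)([N:10]=[N:11]1)[N:4]=[N:8]2` are C1-C6 and C1-C7, both on the one carbon of the isocyanide, and none is broken outright. As drawn, from left to right, this step is a [4+1] cycloaddition of an isocyanide to a 1,2,4,5-tetrazine. C6 and C7 each carry a methylthio group, and N5 carries the pyridine ring. To get to the drawn product, C6-N8, C6-N11, N4-C7 and C7-N10 drop to single bonds, N8-N4 and N10-N11 rise to double bonds, and C1-N5 goes from triple to double.

Anyone deciding whether to set this up wants one number for the barrier, and several are on offer for the same saddle point. How high is it? Which kind of energy is being quoted, and where does the count start?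

Unless something else is named, barriers are counted from the separated molecules and given in electronic energy, in the gas phase, at ωB97M-V/def2-TZVP//B3LYP-D3(BJ)/def2-SVP. On that footing the step has a barrier of 20.5 kcal/mol at ωB97M-V/def2-TZVP//B3LYP-D3(BJ)/def2-SVP in the gas phase, in electronic energy, above the separated molecules. Now take the kinds of energy one at a time. Zero-point energy comes next, with a barrier of 20.9 kcal/mol at ωB97M-V/def2-TZVP//B3LYP-D3(BJ)/def2-SVP in the gas phase, in electronic energy with zero-point energy, above the separated molecules. Enthalpy gives a barrier of 20.7 kcal/mol at ωB97M-V/def2-TZVP//B3LYP-D3(BJ)/def2-SVP in the gas phase, in enthalpy, above the separated molecules. The harmonic free energy gives a barrier of 31.7 kcal/mol at ωB97M-V/def2-TZVP//B3LYP-D3(BJ)/def2-SVP in the gas phase, in free energy (harmonic, 1 atm), above the separated molecules. Treating the low modes after Grimme gives a barrier of 33.8 kcal/mol at ωB97M-V/def2-TZVP//B3LYP-D3(BJ)/def2-SVP in the gas phase, in free energy (low modes after Grimme, 1 atm), above the separated molecules.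

For dissolved molecules, the standard state of a free energy is the reference concentration at which every species is counted, whatever concentration is really used. At that reference the harmonic free energy gives a barrier of 29.8 kcal/mol at ωB97M-V/def2-TZVP//B3LYP-D3(BJ)/def2-SVP in the gas phase, in free energy (harmonic, 1 M), above the separated molecules. With the low modes after Grimme it gives a barrier of 31.9 kcal/mol at ωB97M-V/def2-TZVP//B3LYP-D3(BJ)/def2-SVP in the gas phase, in free energy (low modes after Grimme, 1 M), above the separated molecules.

The same saddle point can also be read from another starting line. The two partners can sit together as a complex, the minimum at the reactant end of the path, and that minimum is a zero of its own. Counted from there, the step has a barrier of 28.9 kcal/mol at ωB97M-V/def2-TZVP//B3LYP-D3(BJ)/def2-SVP in the gas phase, in electronic energy, above the complex of the two partners. In free energy it has a barrier of 28.5 kcal/mol at ωB97M-V/def2-TZVP//B3LYP-D3(BJ)/def2-SVP in the gas phase, in free energy (harmonic, 1 M), above the complex of the two partners. How far apart do the two zeros lie? Counted from the complex of the two partners the barrier in electronic energy at B3LYP-D3(BJ)/def2-SVP in the gas phase is 12.3 kcal/mol higher than counted from the separated molecules. The depth of the complex is no sharp number here: in a double-zeta basis close partners borrow each other's basis functions, and that lowers both the complex and the transition state by a few kcal/mol against the separated molecules.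

Where does the step lead once the one-carbon bridge is in place? The step ends with a 5.5 kcal/mol reaction energy at ωB97M-V/def2-TZVP//B3LYP-D3(BJ)/def2-SVP in the gas phase, in electronic energy, between the minima at the two ends of the path. The same path shows a 12.1 kcal/mol reaction energy at B3LYP-D3(BJ)/def2-SVP in the gas phase, in electronic energy, between the minima at the two ends of the path.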